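In the ring of `O=c1[cH:7][cH:9][c:2](C(F)(F)F)[cH:1]o1`, C1 is bonded to the ring oxygen and stands next to C2, which carries the trifluoromethyl group. C7 stands next to the ring carbonyl carbon, with C9 between it and C2. In `[CH:3]#[C:4]OC`, C4 carries the methoxy group and C3 carries the hydrogen at the end of the triple bond. The reaction as drawn is `O=c1o[cH:1][c:2](C(F)(F)F)[cH:9][cH:7]1.CO[C:4]#[CH:3]>>CO[C:4]1=[CH:3][C@@H:1]2OC(=O)[C@H:7]1[CH:9]=[C:2]2C(F)(F)F`. The step drawn here, read from left to right, is a Diels-Alder reaction of a 2-pyrone with an alkyne. Two new bonds form, C1-C3 and C7-C4.

From these structures one would expect a polar reaction. The forecaster argued that the ring should act as the electron-poor diene and the alkyne as the electron-rich partner. The forecaster reasoned that the ring carbonyl and the trifluoromethyl group should drain the ring and make C1 its most electron-deficient end. It reasoned that donation from the methoxy oxygen should pile charge on C3, the nucleophilic alkyne carbon. On that match, C1-C3 should change before C7-C4, which would join the less complementary ends and close as the ring completes.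

The forecaster expected one transition state and no intermediate, since the alkyne should be unable to stabilize a zwitterion enough to halt midway. The forecaster judged that C1-C3 should be past the middle at the transition state and C7-C4 early, and that the two should average to a central position. The forecaster reasoned that an alkyne should be a poorer partner than an alkene and that the pyrone should pay some ring stabilization, but that the polar match should help.

Now to the path. Unless something else is named, an energy here is an electronic energy at B3LYP-D3(BJ)/def2-SVP in the gas phase, and a barrier is counted from the complex of the two partners. The bond orders are of Wiberg's kind, in the IAO basis.

How far apart are C1 and C3, and C7 and C4, on the way to the transition state? At 25% of the stretch of the path in which the bonds change the electronic energy at B3LYP-D3(BJ)/def2-SVP in the gas phase is 23.0 kcal/mol above the complex of the two partners, with C7-C4 at 2.93 Å (bond order 0.11), C1-C3 at 1.94 Å (0.46).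

Where does the transition state lie? The transition state lies at 28% of the stretch of the path in which the bonds change. The blind forecast that the transition state would be central does not hold: judged by how far the bond changes have come at the transition state, 33% on average (under 40% early, over 60% late), the transition state is early; the per cent of the stretch says where it lies on the way, which is another measure.

Do C1-C3 and C7-C4 change together or one after the other? The blind forecast that C1-C3 would change before C7-C4 along the path holds: along the path C1-C3 changes before C7-C4. C1-C3 reaches half of its change at 27% of the stretch of the path in which the bonds change, and C7-C4 reaches half of its change at 64% of that stretch. At the transition state, C1-C3 is further along than C7-C4. As for the shape of the path, the blind forecast that the path would run in one stage holds: the path runs in one stage.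

How high is the climb to the transition state? The climb comes out as a barrier in electronic energy above the complex of the two partners at ωB97M-V/def2-TZVP//B3LYP-D3(BJ)/def2-SVP in the gas phase that comes to 27.8 kcal/mol. The path's own profile has a barrier in electronic energy above the complex of the two partners at B3LYP-D3(BJ)/def2-SVP in the gas phase that comes to 23.2 kcal/mol. The blind forecast of 20.0 kcal/mol for the barrier in electronic energy above the complex of the two partners at B3LYP-D3(BJ)/def2-SVP in the gas phase came out 3.2 kcal/mol too low.

What do C7-C4 and C1-C3 look like beyond the transition state? At 97% of the stretch of the path in which the bonds change the electronic energy at B3LYP-D3(BJ)/def2-SVP in the gas phase is 22.0 kcal/mol below the complex of the two partners, with C7-C4 at 1.69 Å (bond order 0.86), C1-C3 at 1.52 Å (0.99). At 97% of that stretch the path is not yet at its end: the energy there lies 14.4 kcal/mol above the minimum at the product end of the path. The calculation gives a reaction energy in electronic energy between the minima at the two ends of the path at B3LYP-D3(BJ)/def2-SVP in the gas phase that comes to -36.4 kcal/mol.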